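The question is how high the barrier of this step stands, and what that number becomes as the kind of energy changes.

In `FC(F)(F)O[c:5]1nc[cH:4][n:9][n:7]1` the trifluoromethoxy group sits on C5, which has N7 and a second ring nitrogen as neighbours. C4 carries a hydrogen and has N9 and a ring carbon as neighbours, and N7 and N9 are bonded to each other. In `CC(C)[C:1]#[CH:8]` the isopropyl group sits on C1, and C8 carries the terminal hydrogen. The step as a whole is `FC(F)(F)O[c:5]1nc[cH:4][n:9][n:7]1.CC(C)[C:1]#[CH:8]>>CC(C)[c:1]1[cH:4]cn[c:5](OC(F)(F)F)[cH:8]1.[N:9]#[N:7]`. Two bonds form, C5-C8 and C4-C1, and two break, C5-N7 and N9-C4, and N7 and N9 leave as dinitrogen.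

The step drawn here, read from left to right, is a Diels-Alder reaction of a triazine or pyridazine with an alkyne in which dinitrogen leaves in the same kinetic step. From the saddle point the path followed at this level leads down to the aromatic ring and dinitrogen and passes the bicyclic adduct's geometry without stopping at a minimum.

How high is the saddle point on this path, and what does each kind of energy make of it? Here the level is ωB97M-V/def2-TZVP//B3LYP-D3(BJ)/def2-SVP in the gas phase, energies are told in electronic energy and a barrier is measured from the separated molecules, save where something else is named. Taking bare electronic energy first, the calculation finds a 22.8 kcal/mol barrier in electronic energy above the separated molecules at ωB97M-V/def2-TZVP//B3LYP-D3(BJ)/def2-SVP in the gas phase. With the zero-point term included, the climb comes out as a 23.5 kcal/mol barrier in electronic energy with zero-point energy above the separated molecules at ωB97M-V/def2-TZVP//B3LYP-D3(BJ)/def2-SVP in the gas phase. Enthalpy is the next kind of energy, and here the saddle point stands at a 22.9 kcal/mol barrier in enthalpy above the separated molecules at ωB97M-V/def2-TZVP//B3LYP-D3(BJ)/def2-SVP in the gas phase.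

The free energy of activation is the enthalpy of activation minus the temperature times the entropy of activation, taken for a chosen standard state.

With every mode treated as harmonic, the computed value is a 37.0 kcal/mol barrier in free energy (harmonic, 1 atm) above the separated molecules at ωB97M-V/def2-TZVP//B3LYP-D3(BJ)/def2-SVP in the gas phase. The treatment of the low modes is the next choice, and with it the saddle point has a 37.6 kcal/mol barrier in free energy (low modes after Grimme, 1 atm) above the separated molecules at ωB97M-V/def2-TZVP//B3LYP-D3(BJ)/def2-SVP in the gas phase. The standard state is the last choice, and both treatments can be quoted again for it. The harmonic treatment then yields a 35.1 kcal/mol barrier in free energy (harmonic, 1 M) above the separated molecules at ωB97M-V/def2-TZVP//B3LYP-D3(BJ)/def2-SVP in the gas phase. The Grimme treatment then yields a 35.7 kcal/mol barrier in free energy (low modes after Grimme, 1 M) above the separated molecules at ωB97M-V/def2-TZVP//B3LYP-D3(BJ)/def2-SVP in the gas phase.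

Where does the step lead? It leads to `CC(C)c1ccnc(OC(F)(F)F)c1` and `N#N`. The step has a reaction energy that comes to -99.1 kcal/mol in electronic energy between the minima at the two ends of the path at ωB97M-V/def2-TZVP//B3LYP-D3(BJ)/def2-SVP in the gas phase. The path also has a reaction energy that comes to -96.3 kcal/mol in electronic energy between the minima at the two ends of the path at B3LYP-D3(BJ)/def2-SVP in the gas phase.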